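`Clc1cccc(/[CH:3]=[S+:9]/[O-:1])c1.FC(F)(F)[C:8]#[CH:2]>>FC(F)(F)[C:8]1=[CH:2][O:1][S:9][C@@H:3]1c1cccc(Cl)c1`

`CC(C)/[CH:3]=[S+:9]/[O-:1].FC(F)(F)[C:8]#[CH:2]>>CC(C)[C@H:3]1[S:9][O:1][CH:2]=[C:8]1C(F)(F)F`

The two reactions shown share their class: either one, taken from left to right as drawn, is a 1,3-dipolar cycloaddition of a sulfine (a thiocarbonyl oxide) to an alkyne.

Both reactions take the same alkyne: C8 carries the trifluoromethyl group, C2 carries a hydrogen, and C8-C2 is a triple bond. Both also take a sulfine, with C3 doubly bonded to S9 and S9 singly bonded to O1, a plus charge drawn on S9 and a minus charge on O1. The left-hand side of each reaction holds these two separate molecules. The right-hand side holds one molecule with a ring of five atoms, running C3, S9, O1, C2, C8 and back to C3.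

Two bonds form in each reaction. C3-C8 joins the sulfine's carbon to the alkyne carbon that bears the trifluoromethyl group, and O1-C2 joins the sulfine's oxygen to the alkyne carbon that bears the hydrogen. No atoms joined on the left-hand side come apart on the right-hand side. C3-S9 drops to a single bond. C8-C2 is drawn as a double bond on the right-hand side. The formal charges on S9 and O1 are gone from the drawing.

The one group that differs hangs on C3. In the 3-chlorophenyl member, C3 carries a benzene ring with a chlorine at the meta position, so the chlorine stands further off. In the isopropyl member, C3 carries the isopropyl group. On both sides of each reaction, the group sits directly on C3, an atom whose bonds change.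

What is compared throughout is the electronic reaction energy at B3LYP-D3(BJ)/def2-SVP; two reaction energies within 1.0 kcal/mol of each other are too close to call; otherwise the more negative one is named as the lower; reactants and products keep their gas-phase structures, and the solvent model is applied to these in a single-point calculation; both reaction energies are defined alike: the difference between the separate, relaxed molecules of the two sides, with the left-hand side subtracted.

In the gas phase the 3-chlorophenyl member shows a reaction energy of -70.4 kcal/mol, the isopropyl member one of -75.5 kcal/mol: the isopropyl member is lower in reaction energy by 5.1 kcal/mol.

The 3-chlorophenyl member's reaction energy in a conductor-like polarizable continuum model of acetonitrile amounts to -66.8 kcal/mol, the isopropyl member's to -70.6 kcal/mol; the isopropyl member's reaction energy is the lower of the two, by 3.8 kcal/mol.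

Run the isopropyl member's reaction forwards and the 3-chlorophenyl member's backwards, on paper: the energy of that exchange is the isopropyl member's reaction energy less the 3-chlorophenyl member's.

Between the gas phase and the conductor-like model of acetonitrile the shifts in reaction energy are +3.6 kcal/mol for the 3-chlorophenyl member, +4.9 kcal/mol for the isopropyl member; with its sign, the difference is -5.1 kcal/mol before and -3.8 kcal/mol after the change, 1.3 kcal/mol apart.

From 461 reactions of this class 566 pairs were formed and counted: 0.5 kcal/mol is the median size of a difference's change, 4.7 kcal/mol that of a reaction energy's shift; in eight pairs out of ten the change is 1.0 kcal/mol or less; 435 pairs can be ranked in the gas phase, and in the conductor-like model of acetonitrile the ranking is unchanged in 411, reversed in 1 and lost, as too close, in 23; this pair was itself counted.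

For a pair of the class that was not counted, estimate the difference in the conductor-like model of acetonitrile by the one in the gas phase; eight times out of ten the two lie within 1.0 kcal/mol; of the 435 ranked pairs the ranking survives in 411; for a single reaction energy the median shift is 4.7 kcal/mol, two times the difference's 0.5 kcal/mol or more; whether the continuum model is right in itself, these counts do not say.

The rule, applied to this pair, misses by 1.3 kcal/mol, outside the 1.0 kcal/mol allowed; in the gas phase as in the conductor-like model of acetonitrile, the lower reaction energy belongs to the isopropyl member.

How often such an estimate holds was counted on some computed cases of the class; for further cases it may hold less often.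

Oxidised sulfur needs a larger basis than def2-SVP. With the geometries unchanged, a better level, ωB97M-V/def2-TZVP, gives gas-phase reaction energies of -59.7 kcal/mol for the 3-chlorophenyl member and -61.2 kcal/mol for the isopropyl member. In acetonitrile, by the same solvent shifts as above, they become -56.1 kcal/mol for the 3-chlorophenyl member and -56.3 kcal/mol for the isopropyl member, so there the two reaction energies are too close to rank.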